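`CS[C:2](=[S:5])[O:7][C@@:1]1(C2OCCO2)CC[CH2:6]1`

Take H6-S5, H6-C6 and C1-O7: which of these have to be made, and which broken? You read it off the reaction as drawn: `CS[C:2](=[S:5])[O:7][C@@:1]1(C2OCCO2)CC[CH2:6]1>>CS[C:2]([SH:5])=[O:7].C1COC([C:1]2=[CH:6]CC2)O1`. As drawn, from left to right, this step is a Chugaev elimination.

What do you have on the left? You have a cyclobutane ring, four carbons, with C1 and C6 as neighbours in it. C1 carries O7 and a five-membered ring holding two oxygens, joined through the carbon between those oxygens. C6 carries H6 and one further hydrogen. O7 links C1 to C2, and C2 carries S5 by a double bond and also a methylthio group.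

And on the right? You have two molecules. One is `CS[C:2](=[O:7])[SH:5]`: C2 with its methylthio group, a double bond to O7 and a single bond to S5, and S5 bears the former H6. The other is `[CH:6]1=[C:1](C2OCCO2)CC1`, a cyclobutene carrying the five-membered ring on C1.

H6 passes from C6 to S5: H6-S5 is the new bond, and H6-C6 is lost. C1-O7 breaks. C6-C1 rises to a double bond, O7-C2 rises to a double bond, and C2-S5 drops to a single bond. At the transition state, the reacting atoms H6, S5, C2, O7, C1 and C6 form a ring of six atoms.

Electronic energies in the gas phase are used throughout; a reaction energy is the difference between the separate, relaxed molecules of the two sides; one set of geometries, optimised at B3LYP-D3(BJ)/def2-SVP, serves both levels. For this step the calculation gives a reaction energy of 19.1 kcal/mol at B3LYP-D3(BJ)/def2-SVP and of 12.2 kcal/mol at B3LYP-D3(BJ)/def2-TZVP; the shift is -6.9 kcal/mol. Among the 148 steps counted for this class, the shift has its median at -5.9 kcal/mol; -7.3 kcal/mol to -5.0 kcal/mol holds eight of ten; among those counted, this step lies inside that span. As to a further step of the class, take 5.9 kcal/mol off its reaction energy at B3LYP-D3(BJ)/def2-SVP to estimate the one at B3LYP-D3(BJ)/def2-TZVP, give or take 1.4 kcal/mol (how far the span above reaches from its median); that margin is on the change of level alone. Applied to this step, the rule turns 19.1 kcal/mol into 13.2 kcal/mol (less 5.9 kcal/mol); the value computed at B3LYP-D3(BJ)/def2-TZVP is 12.2 kcal/mol, a gap of 1.0 kcal/mol, inside the margin.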